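In `C[N-:6][N+:5]#[C:2]C(F)(F)F.C[C:3]#[C:4]Br>>C[n:6]1[n:5][c:2](C(F)(F)F)[c:4](Br)[c:3]1C`, two bonds have to be made, C2-C4 and N6-C3, and two triple bonds, C2-N5 and C4-C3, each drop to a double bond. As drawn, from left to right, this step is a 1,3-dipolar cycloaddition of a nitrile imine to an alkyne.

What is each molecule on the left? The nitrile imine `C[N-:6][N+:5]#[C:2]C(F)(F)F` is a chain of C2, N5 and N6. C2 carries a trifluoromethyl group and N6 a methyl group; N5 bears the formal positive charge and N6 the formal negative charge. The alkyne `C[C:3]#[C:4]Br` carries a methyl group on C3 and a bromine atom on C4.

What stands on the right? The one product, `Cc1c(Br)c(C(F)(F)F)nn1C`, is a ring of five atoms with both nitrogens in it, and it bears no formal charge.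

Which end of the alkyne meets which end of the nitrile imine? The bromine-bearing C4 takes the carbon end, C2, and the methyl-bearing C3 takes the nitrogen end, N6. The two methyl groups stand on neighbouring ring atoms, N6 and C3, and the bromine atom and the trifluoromethyl group stand on neighbouring ring atoms, C4 and C2.

The comparison is of electronic energies in the gas phase; by reaction energy is meant the difference between the separate, relaxed molecules of the two sides; one set of geometries, optimised at B3LYP-D3(BJ)/def2-SVP, serves both levels. For this step the calculation gives a reaction energy of -110.1 kcal/mol at B3LYP/def2-SVP and of -118.3 kcal/mol at B3LYP-D3(BJ)/def2-SVP; that is a shift of -8.2 kcal/mol. Over 384 counted steps of this class, the median shift is -7.7 kcal/mol and eight of ten fall between -9.7 kcal/mol and -5.3 kcal/mol; among those counted, this step lies inside that span. For a further step of this class, take 7.7 kcal/mol off its reaction energy at B3LYP/def2-SVP to estimate the one at B3LYP-D3(BJ)/def2-SVP, allowing 2.4 kcal/mol, that span's farthest reach from its median; the margin is on the shift between the two levels alone, not on how accurate either level is. For this step the rule yields -110.1 kcal/mol less 7.7 kcal/mol, that is -117.8 kcal/mol; the value computed at B3LYP-D3(BJ)/def2-SVP is -118.3 kcal/mol, a gap of 0.5 kcal/mol, inside the margin.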